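The reactant, `C[C@@H]1SC=C1[N+](=O)[O-]`, holds a four-membered ring with one sulfur atom, and the groups on that ring can be read straight from the drawing. In the labelled reaction, `C[C@@H:4]1[S:1][CH:5]=[C:9]1[N+](=O)[O-]>>C/[CH:4]=[C:9](\[N+](=O)[O-])[CH:5]=[S:1]`, a methyl group sits on C4, which is bonded to S1 and C9. C9 bears the nitro group and is joined to C5, and C5 carries one hydrogen and is bonded to S1. C4 is drawn as a stereocentre, and the product is drawn with a defined geometry at its new carbon-carbon double bond.

As drawn, from left to right, this step is a four-electron ring opening of a 2H-thiete.

Comparing the two sides, S1-C4 breaks. As drawn, S1-C5 rises to a double bond, C9-C4 rises to a double bond, and C5-C9 drops to a single bond. The methyl group and the nitro group therefore stand on the atoms of the new C9-C4 double bond.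

Several questions remain open from the drawing alone, and they need a common measure. The bond orders are of Wiberg's kind, in the IAO basis and the charges are IAO charges, at B3LYP-D3(BJ)/def2-SVP. How far has the ring bond to sulfur stretched at the saddle point, and how far has its order changed? What has happened meanwhile to the bonds that are drawn differently on the two sides? Which of the two parting atoms gives up electrons? How high is the climb, and where does the step end?

Starting from the ring, the optimised structure has S1-C4 at 1.90 Å at the reactant end of the path. The saddle point has S1-C4 at 2.52 Å at the transition state, together with an S1-C4 bond order of 0.53. In terms of progress, S1-C4 stands at 51% of its change in bond order. The neighbouring bonds in the ring show an S1-C5 bond order of 1.47, a C9-C4 bond order of 1.25 and a C5-C9 bond order of 1.44.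

For the electrons, the calculation places S1 with a charge of 0.17 e at the reactant end of the path, and S1 with a charge of -0.01 e at the transition state. Its partner appears as C4 with a charge of -0.13 e at the reactant end of the path, and C4 with a charge of 0.02 e at the transition state.

On the position of the saddle point along the path, this is a central transition state. As for the course of the bond changes, the path has a single stage.

That leaves the energies. In what comes now, energies are given in electronic energy at ωB97M-V/def2-TZVP//B3LYP-D3(BJ)/def2-SVP in the gas phase, unless something else is named, and a barrier is counted from the reactant at its lowest located minimum. The step has a barrier of 27.2 kcal/mol in electronic energy above the reactant at its lowest located minimum at ωB97M-V/def2-TZVP//B3LYP-D3(BJ)/def2-SVP in the gas phase. It ends with a 1.9 kcal/mol reaction energy in electronic energy between the separate, relaxed molecules of the two sides at ωB97M-V/def2-TZVP//B3LYP-D3(BJ)/def2-SVP in the gas phase.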